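`C/[CH:4]=[CH:3]/[CH:9]=[CH:2]/N`

One bond has to be made: C2-C4 forms. No bond is broken outright. Of the other bonds in play, C2-C9 drops to a single bond, C9-C3 rises to a double bond, and C3-C4 drops to a single bond. The starting material is the open chain `C/[CH:4]=[CH:3]/[CH:9]=[CH:2]/N`, a chain of four carbon atoms, C4, C3, C9 and C2, drawn with two double bonds and one single bond between them. C4 carries a methyl group and C2 carries an amino group, so each terminus of the reacting chain bears one substituent. The result is `C[CH:4]1[CH:3]=[CH:9][CH:2]1N`, a ring of four carbon atoms in which the only double bond lies between C3 and C9, opposite the new single bond. The methyl group and the amino group now stand on neighbouring ring atoms, each of them a saturated carbon. The whole change reads `C/[CH:4]=[CH:3]/[CH:9]=[CH:2]/N>>C[CH:4]1[CH:3]=[CH:9][CH:2]1N`. The reacting atoms at the saddle point are these same four carbons, which form a ring of four atoms there.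

Several things are open once the structures have been read. How does the distance between the two chain ends develop along the path? Does the path run through one stage or through several? Where on it does the transition state lie? How high is the barrier?

Two conventions are needed for what comes next. On the description of bonding, the charges are IAO charges and the bond orders are of Wiberg's kind, in the IAO basis. On the energies, what follows is electronic energy at B3LYP-D3(BJ)/def2-SVP in the gas phase wherever nothing else is named, with each barrier counted from the minimum at the reactant end of the path.

The walk begins at the reactant end of the stretch, and the thing to look at there is the gap between the two substituted carbons. The calculation finds that at 2% of the stretch of the path in which the bonds change the electronic energy at B3LYP-D3(BJ)/def2-SVP in the gas phase is 22.1 kcal/mol above the minimum at the reactant end of the path, with C2-C4 at 2.56 Å (bond order 0.13).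

The next thing to look at is the top of the profile and its place on the stretch. According to the calculation, the transition state comes at 54% of the stretch of the path in which the bonds change. For the molecule at that place the calculation gives the separation of the chain ends as well: at 54% of the stretch of the path in which the bonds change the electronic energy at B3LYP-D3(BJ)/def2-SVP in the gas phase is 37.8 kcal/mol above the minimum at the reactant end of the path, with C2-C4 at 2.14 Å (bond order 0.52). On the new bond itself, C2-C4 is half changed at 53% of the stretch of the path in which the bonds change. As for the character of the saddle point, judged by how far the bond changes have come, the transition state is central. As for the number of stages, the path runs in one stage.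

The height of the profile is the question that remains at this place. The calculation gives a barrier of 37.8 kcal/mol in electronic energy above the minimum at the reactant end of the path at B3LYP-D3(BJ)/def2-SVP in the gas phase. A single-point energy on the same geometries gives a barrier of 37.2 kcal/mol in electronic energy above the minimum at the reactant end of the path at ωB97M-V/def2-TZVP//B3LYP-D3(BJ)/def2-SVP in the gas phase.

Beyond the saddle point the ring is drawn closed, and what is left to inspect is the new single bond between the carbon that bears the methyl group and the carbon that bears the amino group. How long is it at the product end of the stretch, and what is the energy there? The calculation finds that at 98% of the stretch of the path in which the bonds change the electronic energy at B3LYP-D3(BJ)/def2-SVP in the gas phase is 23.3 kcal/mol above the minimum at the reactant end of the path, with C2-C4 at 1.70 Å (bond order 0.88).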